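Note to self: start with what sits where in `C[C@:1]1(Cl)[CH:7]=[CH:2][O:3]1>>C/[C:1](Cl)=[CH:7]\[CH:2]=[O:3]`. C1 carries a methyl group and a chlorine atom, and its other two bonds go to O3 and C7 in the ring. Those are four different neighbours, so C1 is a stereocentre in the reactant, drawn with one defined configuration. C7 and C2 each carry one hydrogen atom. O3 is the ring oxygen, bonded to C1 and C2, with nothing further on it. So the methyl group and the chlorine atom both sit on one reacting atom, C1, and C7 is the ring carbon next to them. The reactant is a four-membered ring of one oxygen and three carbons, with one carbon-carbon double bond in it. As drawn, from left to right, this step is a four-electron ring opening of a 2H-oxete.

Now the bookkeeping, going round the ring. O3-C1 breaks, and that is the one bond lost from the drawing. No new link forms between atoms that were apart: C1, C7, C2 and O3 stay connected as an open chain, in that sequence, with C1 and O3 as its two ends. O3-C2 rises to a double bond, and this is the carbonyl of the aldehyde group at the oxygen end of the chain. C7-C1 rises to a double bond. C2-C7 drops to a single bond, and it is now the link in the middle of the chain. Counting the drawn bonds, two electron pairs change place: the pair of the breaking carbon-oxygen bond and the pair of the ring double bond.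

The product is an open-chain aldehyde. C1 keeps its methyl group and its chlorine atom, and the carbon-chlorine bond and the bond to the methyl group are untouched in the step. C1 is now an alkene carbon, so the stereocentre of the reactant is gone. C7 keeps its hydrogen atom, and C2 keeps its hydrogen atom and is now the aldehyde carbon. The C1-C7 double bond is drawn with a defined geometry: the methyl group stands on the same side as C2, and the chlorine atom stands opposite C2.

A bond's progress is the share made of its change in Wiberg bond order from end to end of the path; the energies, electronic, in the gas phase, at B3LYP-D3(BJ)/def2-SVP, count from the minimum at the reactant end of the path. The barrier comes to 20.2 kcal/mol, the reaction energy to -29.5 kcal/mol. The saddle point has O3-C1 at 2.02 Å (bond order 0.45). At the saddle point the breaking bond has come 54% of its way; its class, 209 steps computed alike, has a median of 48%, with eight of ten from 45% to 57%: this step lies inside that span. Up to a reaction energy of -27.6 kcal/mol, their median, these steps make up the more downhill half, with saddle points at a median of 48%; the other half at 50%: 2 points apart, the more downhill half the less far along, but step by step the tie is weak (a correlation of +0.23 between reaction energy and progress; under +0.50): in this class the two halves do not part clearly; this step is of the more downhill half. Beside two other classes computed alike, from the most downhill on, each with its median reaction energy and the median of how far the bonds have come at its saddle points: 145 steps of the kind a 1,3-dipolar cycloaddition of an azide to an alkyne: -66.6 kcal/mol, 22%; this step's own class, 209 steps: -27.6 kcal/mol, 48%; 74 steps of the kind a loss of dinitrogen from a 2,5-disubstituted tetrazole to a nitrile imine: +20.4 kcal/mol, 68%. A next step of this step's class has 9 points to allow for around the class's median: eight of ten or more of its steps keep within that.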